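`C[N+:9](=[CH2:6])[N-:3]C(=O)C(F)(F)F.CCC[CH:4]=[CH2:5]>>CCC[C@@H:4]1[CH2:6][N:9](C)[N:3](C(=O)C(F)(F)F)[CH2:5]1`

`C[N+:9](=[CH2:6])[N-:3]C(=O)C(F)(F)F.COC[CH:4]=[CH2:5]>>COC[C@@H:4]1[CH2:6][N:9](C)[N:3](C(=O)C(F)(F)F)[CH2:5]1`

Read from left to right, both reactions drawn here are of one class: each is a 1,3-dipolar cycloaddition of an azomethine imine to an alkene.

The single change between the two structures lies in the side chain of the alkene: where the propyl member has a methylene unit in the middle of its chain, the methoxymethyl member has an oxygen atom. That chain stands on C4, an atom that gains a bond in the reaction, and the changed position is separated from C4 by one carbon atom. The other partner is the same molecule in both members. It is an azomethine imine: C6 is a methylene end doubly bonded to N9, N9 bears a methyl group and a formal positive charge, and N3, bonded to N9, bears a formal negative charge and a trifluoroacetyl group. In each alkene, C4 is doubly bonded to the terminal methylene carbon C5.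

In the propyl member and the methoxymethyl member alike, two bonds form: C6-C4 and N3-C5. C6-N9 drops to a single bond, C4-C5 drops to a single bond, and no bond breaks. The bond between the two nitrogen atoms stays, and the formal charges are gone in the products.

Each product is a saturated five-membered ring with two adjacent nitrogen atoms and three carbon atoms. Its atoms run C4, C6, N9, N3, C5 and back to C4. N9 keeps the methyl group, N3 keeps the trifluoroacetyl group, and C4, a stereocentre as drawn, carries the propyl group in the product of the propyl member and the methoxymethyl group in that of the methoxymethyl member.

The energies in both media rest on the geometries optimised in the gas phase; the numbers compared are electronic energies at B3LYP-D3(BJ)/def2-SVP; either member's barrier starts from the separated molecules; gaps of 1.0 kcal/mol or less are left uncalled. In the gas phase the barrier is 5.9 kcal/mol for the propyl member and 2.1 kcal/mol for the methoxymethyl member: the two lie 3.8 kcal/mol apart, and the methoxymethyl member has the lower barrier. For the propyl member the barrier in a conductor-like polarizable continuum model of acetonitrile is 8.5 kcal/mol, for the methoxymethyl member it is 6.5 kcal/mol, a gap of 2.0 kcal/mol with the methoxymethyl member as the lower. The barriers move by +2.6 kcal/mol for the propyl member and by +4.4 kcal/mol for the methoxymethyl member between the gas phase and the conductor-like model of acetonitrile; the methoxymethyl member's barrier less the propyl member's makes a gap of -3.8 kcal/mol before the change and of -2.0 kcal/mol after, a move of 1.8 kcal/mol. With 94 pairs of 113 reactions of this class counted, a barrier's move has a median size of 4.1 kcal/mol, a gap's move one of 0.8 kcal/mol, and eight of ten gaps move by no more than 1.5 kcal/mol; 63 of the pairs have a gap that is called in the gas phase: in the conductor-like model of acetonitrile the order is kept in 54 of these, turned round in none and too close to call in 9; this pair is among those counted. Where a further pair of the class comes in, the gap in the conductor-like model of acetonitrile is estimated as the gap in the gas phase, plus or minus 1.5 kcal/mol in eight cases of ten; a barrier by itself moves by 4.1 kcal/mol in the median, at least twice as far as a gap (0.8 kcal/mol); these numbers are on the change of medium alone, not on how true the continuum model is. The gap of this pair moves by 1.8 kcal/mol, which lies beyond the 1.5 kcal/mol that covers eight cases of ten; the pair's order holds: the methoxymethyl member has the lower barrier in the gas phase and in the conductor-like model of acetonitrile.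

How often such an estimate holds was counted on some computed cases of the class; for further cases it may hold less often.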